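In the step below, which new carbon-carbon bond is the shorter at the saddle point, and how high does the barrier lie?

The reaction as drawn is `N(c1ccn(c(=O)n1)[C@@H]1C[C@H](CO)SC1)C(=O)c1ccc(cc1)-[c:8]1[n:10][n:11][c:7](C)[n:2][n:3]1.[CH:9]1CC[CH:1]=1>>n1c(=O)n(ccc1NC(c1ccc(cc1)[C@:8]12[N:10]=[N:11][C@@:7]([C@@H:1]3CC[C@@H:9]31)(C)[N:2]=[N:3]2)=O)[C@@H]1C[C@H](CO)SC1`. Read left to right, the step is a cycloaddition of an alkene to a tetrazine, as far as the bicycle that still holds nitrogen.

Begin with the structures. The substrate holds a six-membered ring of four nitrogens and two carbons. Around that ring the atoms run C7, N2, N3, C8, N10, N11. C7 carries a methyl group. C8 carries a benzene ring, and the para position of that benzene ring bears an amide, so the amide and the rings behind it are separated from C8 by the benzene ring. The cyclobutene is a four-membered ring with one double bond. That double bond joins C1 and C9, and these two atoms carry the same groups: one hydrogen and one methylene group each. The two reacting carbons of the substrate differ, then, while the two reacting carbons of the cyclobutene match.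

Now the bonds. C8-C9 forms, and C7-C1 forms. C9-C1 drops to a single bond. In the ring of the substrate, each of C7-N2, C7-N11, N3-C8 and C8-N10 falls to a single bond, while N2-N3 becomes double and so does N10-N11. In the product C7 and C8 are bridgeheads, linked through N2-N3, through N10-N11 and through C9-C1.

The structures leave these questions open. Is the new bond at the methyl-bearing carbon or the one at the aryl-bearing carbon the shorter at the saddle point? What bond orders do the changing bonds have there? Which partner gives up charge? Both energies and geometries were obtained with OrbMol v2, a neural network potential. The potential was fitted to ωB97M-V with def2-TZVPD. Energies and geometries both include a correction from a small network taught on like steps at the potential's target DFT level.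

The lengths come first. C7-C1 at the transition state, 2.11 Å, is shorter than C8-C9, 2.18 Å. The finished bonds in the product appear as C8-C9 measuring 1.55 Å at the path's end and C7-C1 measuring 1.54 Å at the path's product end.

Next come the bond orders. Here, the charges and the Wiberg bond orders are those of GFN2-xTB. For the new bonds the saddle point has a bond order of 0.28 for C8-C9 in the transition state and a bond order of 0.32 for C7-C1. Between the alkene carbons of the cyclobutene the same structure has a bond order of 1.51 for C9-C1. The ring bonds at the methyl-bearing carbon show a bond order of 1.22 for C7-N2 and a bond order of 1.23 for C7-N11. Those at the aryl-bearing carbon show a bond order of 1.22 for N3-C8 and a bond order of 1.24 for C8-N10. The nitrogen-nitrogen bonds of the ring show a bond order of 1.55 for N2-N3 and a bond order of 1.54 for N10-N11.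

As for charge, the cyclobutene has given up electron density at the saddle point, and the substrate has taken up electron density at the saddle point.

That leaves the energy. For the energies, barriers are counted from the isolated molecules, as gas-phase electronic energy. The calculation gives this step a barrier of 8.9 kcal/mol. On the product side stands a reaction energy that comes to -29.6 kcal/mol, between the separate, relaxed molecules of the two sides. The path was traced from one starting conformer.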